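In `C[S@:8](=O)[O:1][CH2:7][C:4](c1ccccc1F)=[CH2:6]>>C[S@@:8](=O)([CH2:6][C:4](c1ccccc1F)=[CH2:7])=[O:1]`, the bond to be made is C6-S8 and the bond to be broken is C7-O1. As drawn, from left to right, this step is a [2,3] rearrangement of an allyl sulfinate to an allyl sulfone. The reactant is a sulfinate ester: S8 carries a methyl group, a doubly bonded oxygen and O1, and its configuration is drawn as a defined one. O1 is tied to the methylene carbon C7, and C7 is bonded to C4. C4 bears an ortho-fluorophenyl group and no hydrogen, and its double bond runs to the terminal methylene carbon C6. In the product, S8 holds the methyl group, two doubly bonded oxygens, one of them O1, and a single bond to C6. C6-C4 drops to a single bond, C4-C7 rises to a double bond, and O1-S8 rises to a double bond. C7 is now the terminal methylene carbon of the alkene. At the saddle point the reacting atoms S8, O1, C7, C4 and C6 form a ring of five atoms. The structures are the gas-phase ones throughout, and a solvent model is laid on them in single-point calculations; barriers are heights above the reactant at its lowest located minimum; one level serves throughout, B3LYP-D3(BJ)/def2-SVP, and the energies are electronic. In the gas phase this step's barrier is 35.4 kcal/mol; in a conductor-like polarizable continuum model of toluene it is 33.8 kcal/mol, a shift of -1.6 kcal/mol with the change of medium. In the class as counted, 96 steps, the barrier shifts by a median of -1.7 kcal/mol, in eight of ten steps by -2.4 kcal/mol to -1.4 kcal/mol; this step belongs to those counted and lies within that span. As for a further step of this class, take 1.7 kcal/mol off the value in the gas phase, and the result estimates that step's barrier in the conductor-like model of toluene; that estimate has a margin of 0.7 kcal/mol (so far does the span reach from its median); what the margin covers is the shift's spread among the counted steps, not a model's error. Worked through for this step, 35.4 kcal/mol less 1.7 kcal/mol equals 33.7 kcal/mol, and the calculation in the conductor-like model of toluene has 33.8 kcal/mol; the gap, 0.1 kcal/mol, lies inside the margin; without the 1.7 kcal/mol of the rule the gap is 1.6 kcal/mol.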